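Note to self, one change only. The diene `[CH2:8]=[CH:7]/[CH:6]=[CH:5]\OC` carries a methoxy group on C5, and the diene `[CH2:8]=[CH:7]/[CH:6]=[CH:5]\Cl` carries a chlorine on that carbon. Nothing else differs between the two members. The other reactant is `O=C/[CH:4]=[CH:3]/Cl` in both: C4 bears the aldehyde group and C3 bears a chlorine. At the other diene terminus, C8 is a bare methylene end. The two new bonds are C8-C4 and C5-C3, so the varied group stands on an atom that gains a bond, and that atom closes onto the chlorine-bearing C3.

The forecaster reasoned that the aldehyde would make the reaction run on donation from the diene. It expected anything that lifts the diene's filled frontier orbital to bring the barrier down. It reasoned that the oxygen lone pair of the methoxy group should push density along the diene. A chlorine on C5 was thought to be a weak donor that pulls density inductively, and it should lift that orbital only slightly. The forecaster expected the methoxy group near the chlorine on C3 to give back part of the electronic gain. Oxygen's donation should still outweigh that penalty and leave the methoxy member with the lower barrier.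

Barriers are counted from the separated molecules; unless something else is named they are given in electronic energy, in the gas phase, at ωB97M-V/def2-TZVP//B3LYP-D3(BJ)/def2-SVP. On the order of the two members, the blind forecast that the methoxy member would have the lower barrier holds: the barrier in electronic energy above the separated molecules at ωB97M-V/def2-TZVP//B3LYP-D3(BJ)/def2-SVP in the gas phase for the methoxy member, 21.0 kcal/mol, is lower than that for the chloro member, 26.5 kcal/mol. The blind forecast of 3.0 kcal/mol for the gap by which the methoxy member would lie below the other, both barriers taken in electronic energy above the separated molecules at ωB97M-V/def2-TZVP//B3LYP-D3(BJ)/def2-SVP in the gas phase, came out 2.5 kcal/mol too small. For the step from the methoxy member to the chloro member, the barrier in electronic energy above the separated molecules at ωB97M-V/def2-TZVP//B3LYP-D3(BJ)/def2-SVP in the gas phase of the chloro member lies 5.5 kcal/mol above that of the methoxy member.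

Now the transition states. The bond orders are of Wiberg's kind, in the IAO basis and the charges are IAO charges, at B3LYP-D3(BJ)/def2-SVP. The transition state is early in both members. C5-C3 is the bond that touches the varied group, and C8-C4 is the one at the other end of the diene. Taking these new bonds and the atoms at the unsubstituted end, the two members are about the same in the share of its change in bond order that C8-C4 has made, the share of its change in bond order that C5-C3 has made, the charge on C8 and the charge on C4, all at the transition state. The varied group sits on C5, so that carbon is the next place to look. There, the charge on C5 at the transition state of the chloro member, -0.13 e, is more negative than that at the transition state of the methoxy member, 0.10 e. Its partner in the new bond is C3, and at that atom the charge on C3 at the transition state of the methoxy member, -0.14 e, is more negative than that at the transition state of the chloro member, -0.11 e.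

As for where the step ends, the reaction energy in electronic energy between the separate, relaxed molecules of the two sides at ωB97M-V/def2-TZVP//B3LYP-D3(BJ)/def2-SVP in the gas phase for the chloro member, -46.0 kcal/mol, is lower than that for the methoxy member, -44.0 kcal/mol. Last, at the level used for the geometries, the barrier in electronic energy above the separated molecules at B3LYP-D3(BJ)/def2-SVP in the gas phase for the methoxy member, 13.0 kcal/mol, is lower than that for the chloro member, 18.7 kcal/mol.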